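`N#Cc1cccc(-c2cc[c:4](-[c:6]3[n:2][o:8][c:3](=O)[o:9]3)cn2)c1`

Reading this substrate as a synthetic chemist, I start with the atoms that will have to move. C4 is a carbon of a pyridine ring. Both of its ring neighbours carry hydrogen, and one of those neighbours is bonded to the pyridine nitrogen. Across the ring from C4 sits the carbon that is bonded to the pyridine nitrogen and carries a benzene ring, and that benzene ring has a cyano group meta to the link. C4 is bonded to C6, a carbon of the heterocycle, and C6 also carries N2 and O9. N2 is bonded to O8, O8 to C3, and C3 to O9, which closes the heterocycle. C3 also carries a carbonyl oxygen outside the ring. The heterocycle is a five-membered ring of two carbons, one nitrogen and two oxygens. The drawn structures carry no formal charges.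

The step as drawn is `N#Cc1cccc(-c2cc[c:4](-[c:6]3[n:2][o:8][c:3](=O)[o:9]3)cn2)c1>>N#Cc1cccc(-c2cc[c:4]([N:2]=[C:6]=[O:9])cn2)c1.O=[C:3]=[O:8]`.

As drawn, from left to right, this step is a loss of carbon dioxide from a dioxazolone to an isocyanate (the Lossen type).

Now the account, atom by atom. One molecule goes in and two come out. One new bond appears: C4-N2 forms, so the pyridine carbon ends up attached to nitrogen. Three bonds are lost. C4-C6 breaks, which takes the pyridine ring off its old carbon partner. N2-O8 breaks, and C3-O9 breaks, so the heterocycle opens at two places and is gone from both products. Two bonds remain and change their character. C6-O9 rises to a double bond, and O8-C3 rises to a double bond.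

What remains on the pyridine is a chain of three atoms, N2, C6 and O9, with C6 in the middle and N2 bonded to the ring. That is the isocyanate group, standing at the same ring position that carried the heterocycle. C3 departs with O8 and its carbonyl oxygen as carbon dioxide. The pyridine ring, the benzene ring and the cyano group appear in the product exactly as they were drawn in the substrate.

A bond's progress is the share made of its change in Wiberg bond order from end to end of the path; the energies, electronic, in the gas phase, at B3LYP-D3(BJ)/def2-SVP, count from the minimum at the reactant end of the path. 41.8 kcal/mol up to the saddle point, -47.0 kcal/mol from end to end of the path. At the saddle point C4-N2 measures 2.15 Å (bond order 0.16), C4-C6 measures 1.52 Å (bond order 0.86), N2-O8 measures 1.92 Å (bond order 0.36) and C3-O9 measures 2.16 Å (bond order 0.18). There the four forming and breaking bonds have come 45% of their way on the mean; in its class, 65 steps computed alike, the median is 45% and eight of ten lie between 44% and 46%: this step lies at that median. Up to a reaction energy of -46.0 kcal/mol, their median, these steps make up the more downhill half, with saddle points at a median of 45%; the other half at 46%: within a point of each other: in this class the two halves do not part; this step is of the more downhill half. Beside two other classes computed alike, from the most downhill on, each with its median reaction energy and the median of how far the bonds have come at its saddle points: this step's own class, 65 steps: -46.0 kcal/mol, 45%; 195 steps of the kind a rearrangement of an isocyanide to a nitrile: -19.3 kcal/mol, 61%; 143 steps of the kind a [2+2] cycloreversion of a beta-lactone to a ketene and a carbonyl compound: +25.4 kcal/mol, 62%. On a next step of this step's class allow for one point to either side of the class's median: eight of ten or more of its steps lie within that.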